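Before trusting any barrier, look at what the drawn structures say. The diene `Cl/[CH:1]=[CH:2]/[CH:7]=[CH2:8]` carries a chlorine on C1, while its other end, C8, is a plain methylene end. The alkene partner `O=C/[CH:9]=[CH:5]/c1ccco1` has an aldehyde group on C9 and a furan ring on C5. In the product `O=C[C@@H:9]1[CH2:8][CH:7]=[CH:2][C@H:1](Cl)[C@H:5]1c1ccco1` the ring drawn has six members, with the chlorine, the furan ring and the aldehyde group on three neighbouring ring carbons.

Which bonds have to change? C8-C9 forms and C1-C5 forms, two new bonds between the partners. C8-C7 drops to a single bond, C2-C1 drops to a single bond, C9-C5 drops to a single bond, and C7-C2 rises to a double bond. At the saddle point the reacting atoms form a ring of six atoms, the diene is s-cis and the approach is endo.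

How high is the climb, and how does the number depend on the level that is asked? That question needs a convention: unless something else is named, an energy here is an electronic energy at B3LYP-D3(BJ)/def2-SVP in the gas phase, and a barrier is counted from the separated molecules. The saddle point and the minima on both sides were optimised at that level, and every other level is a single point on those structures.

What does keeping the method and changing the basis set do? In the calculation, set against B3LYP-D3(BJ)/def2-SVP, B3LYP-D3(BJ)/def2-TZVP//B3LYP-D3(BJ)/def2-SVP raises the barrier, counted from the separated molecules, by 5.5 kcal/mol, both in electronic energy in the gas phase. What of a different method with that same basis set? Here, set against B3LYP-D3(BJ)/def2-SVP, M06-2X/def2-TZVP//B3LYP-D3(BJ)/def2-SVP raises the barrier, counted from the separated molecules, by 6.1 kcal/mol, both in electronic energy in the gas phase. And a third method with the basis set of the optimisation? For that one, set against B3LYP-D3(BJ)/def2-SVP, PBE0-D3(BJ)/def2-SVP//B3LYP-D3(BJ)/def2-SVP lowers the barrier, counted from the separated molecules, by 1.9 kcal/mol, both in electronic energy in the gas phase.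

Now the heights themselves, level by level. The reference value is a barrier of 11.9 kcal/mol in electronic energy above the separated molecules at B3LYP-D3(BJ)/def2-SVP in the gas phase. Next stands a barrier of 17.4 kcal/mol in electronic energy above the separated molecules at B3LYP-D3(BJ)/def2-TZVP//B3LYP-D3(BJ)/def2-SVP in the gas phase. The third level yields a barrier of 18.0 kcal/mol in electronic energy above the separated molecules at M06-2X/def2-TZVP//B3LYP-D3(BJ)/def2-SVP in the gas phase. The fourth comes out as a barrier of 9.9 kcal/mol in electronic energy above the separated molecules at PBE0-D3(BJ)/def2-SVP//B3LYP-D3(BJ)/def2-SVP in the gas phase.

What does the step give back once both bonds are made? The optimisation's own level finds a reaction energy of -36.3 kcal/mol in electronic energy between the separate, relaxed molecules of the two sides at B3LYP-D3(BJ)/def2-SVP in the gas phase. Then comes a reaction energy of -28.1 kcal/mol in electronic energy between the separate, relaxed molecules of the two sides at B3LYP-D3(BJ)/def2-TZVP//B3LYP-D3(BJ)/def2-SVP in the gas phase. The computed value at the third level is a reaction energy of -37.2 kcal/mol in electronic energy between the separate, relaxed molecules of the two sides at M06-2X/def2-TZVP//B3LYP-D3(BJ)/def2-SVP in the gas phase. The fourth level has a reaction energy of -46.2 kcal/mol in electronic energy between the separate, relaxed molecules of the two sides at PBE0-D3(BJ)/def2-SVP//B3LYP-D3(BJ)/def2-SVP in the gas phase.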